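`C/[CH:2]=[CH:5]\[N:7]=[CH:8]\C`

Both reactants are open chains in which a carbon-carbon double bond, C5-C2, is joined through C5 to the nitrogen of a carbon-nitrogen double bond, C8-N7. The chain ends C2 and C8 each carry one methyl group and one hydrogen. The hydrogen member is `C/C=C\N=C\C`, and its labelled reaction is `C/[CH:2]=[CH:5]\[N:7]=[CH:8]\C>>C[CH:2]1[CH:5]=[N:7][CH:8]1C`. The methyl member is `C/[CH:2]=[C:5](C)\[N:7]=[CH:8]\C`, and its product is `C[C:5]1=[N:7][CH:8](C)[CH:2]1C`. As drawn, one bond forms: C8-C2 closes a ring of four atoms. C5-C2 drops to a single bond, C8-N7 drops to a single bond, and C5-N7 rises to a double bond. The only difference between the two members is the group on C5, hydrogen in one and methyl in the other. C5 is bonded to C2 and to N7. It takes no part in the new bond and stands next to one of the two atoms that do.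

From the structures alone, the forecaster reasoned that a group on C5 could act only indirectly. It weighed two effects against each other. A methyl group on C5 should stabilise the reactant's double bond somewhat, and the forecaster thought that part of this stabilisation would be given up as the chain twists toward ring closure. The forecaster judged a second effect to be the weightier one: an alkyl group on an inner chain atom would compress the angle there, and the chain ends would then need less distortion to reach each other. It also argued that the methyl group would be comfortable on a carbon that becomes the imine carbon. The forecaster therefore expected the methyl member to have the lower barrier, and it expected the gap between the two members to be small.

An energy convention is needed at this point: barriers are counted from the reactant as the data set optimised it on its own; unless something else is named they are given in electronic energy, in the gas phase, at B3LYP-D3/TZVP. The energies are the RGD1 data set's own, at B3LYP-D3/TZVP; the set assigned each saddle point to its reaction with a trained classifier and reports no path followed from any of them at a DFT level; bond orders and charges are ours, at B3LYP-D3(BJ)/def2-SVP on the data set's geometries. On which member comes out below: the blind forecast that the methyl member would have the lower barrier holds: the barrier in electronic energy at B3LYP-D3/TZVP in the gas phase (above the reactant as the data set optimised it on its own) for the methyl member, 42.5 kcal/mol, is lower than that for the hydrogen member, 47.8 kcal/mol. The calculation sets the two members side by side as follows: the barrier in electronic energy at B3LYP-D3/TZVP in the gas phase (above the reactant as the data set optimised it on its own) of the methyl member lies 5.3 kcal/mol below that of the hydrogen member. As to the size of that difference, the blind forecast of 1.2 kcal/mol for the gap by which the methyl member would lie below the other, both barriers taken in electronic energy at B3LYP-D3/TZVP in the gas phase (above the reactant as the data set optimised it on its own), came out 4.1 kcal/mol too small.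

The next question is what each saddle point looks like. For this, the bond orders are of Wiberg's kind, in the IAO basis, at B3LYP-D3(BJ)/def2-SVP on the data set's geometries. The forming bond is the one to ask about, and here the two members are about the same in the C8-C2 distance and the share of its change in bond order that C8-C2 has made, all at the transition state. Regarding the position of the saddle point between the two sides, the transition state is central in both members. What differs is the product side of the step: the reaction energy in electronic energy at B3LYP-D3/TZVP in the gas phase (between the molecules of the two sides, each as the data set optimised it on its own) for the methyl member, 6.8 kcal/mol, is lower than that for the hydrogen member, 14.5 kcal/mol.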